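`C1CCC([C:1]([CH:9]=[C:8]=[O:4])=[O:10])C1.C[C:3]#[C:7]C`

Notes to self on this step. Two bonds have to be made, O10-C3 and C8-C7, and as drawn none has to be broken outright: `C1CCC([C:1]([CH:9]=[C:8]=[O:4])=[O:10])C1.C[C:3]#[C:7]C>>C[c:3]1[o:10][c:1](C2CCCC2)[cH:9][c:8](=[O:4])[c:7]1C`. The step drawn here, read from left to right, is a [4+2] cycloaddition of an alpha-oxoketene with an alkyne to a 4H-pyran-4-one.

Read the left side atom by atom. In `[O:4]=[C:8]=[CH:9][C:1](=[O:10])C1CCCC1` a cyclopentyl group stands on C1, C1 carries O10 as a carbonyl oxygen and is joined to C9, C9 carries one hydrogen and a double bond to C8, and C8 has a double bond to O4. So the chain O10, C1, C9, C8 has an oxygen at one end and the ketene carbon at the other. In `C[C:3]#[C:7]C` C3 and C7 are joined by a triple bond, and each carries a methyl group.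

The right side holds a six-membered ring with one oxygen in it. Going round that ring gives O10, C1, C9, C8, C7, C3, and O10 ends up between C1 and C3. O4 stays on C8 as a carbonyl oxygen outside the ring, the cyclopentyl group stays on C1, and the two methyl groups stay on C3 and C7. Redrawing the rest: C1-C9 rises to a double bond, O10-C1 drops to a single bond, C9-C8 drops to a single bond. C3-C7, a triple bond on the left, is a double bond on the right.

Two things stay open for the path: where the transition state lies, and how the two new bonds share the path.

Conventions for all that comes: the level is B3LYP-D3(BJ)/def2-SVP in the gas phase and the energies are given in electronic energy, unless something else is named; a barrier is counted from the complex of the two partners. By bond order is meant the Wiberg bond order in the IAO basis, by charge the IAO charge.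

Look at the pairs O10 and C3, C8 and C7. 1% into the stretch of the path in which the bonds change, the electronic energy at B3LYP-D3(BJ)/def2-SVP in the gas phase stands at 12.8 kcal/mol above the complex of the two partners; O10-C3 is 2.57 Å long (bond order 0.02), C8-C7 is 2.49 Å long (0.09).

Where does the transition state lie? The transition state comes at 35% of the stretch of the path in which the bonds change. How far have the bond changes come by then? Judged by how far the bond changes have come, the transition state is early. The climb to that saddle point comes out as a barrier in electronic energy above the complex of the two partners at B3LYP-D3(BJ)/def2-SVP in the gas phase that comes to 20.6 kcal/mol. Right beside it stands a barrier in electronic energy above the complex of the two partners at ωB97M-V/def2-TZVP//B3LYP-D3(BJ)/def2-SVP in the gas phase that comes to 27.2 kcal/mol.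

Which of the new bonds O10-C3 and C8-C7 has come further at that saddle point? C8-C7 is further along than O10-C3 at the transition state. And do the two change together or one after the other? Along the path C8-C7 changes before O10-C3. At what point of the stretch is each one half changed? C8-C7 is half changed at 39% of the stretch of the path in which the bonds change, and O10-C3 is half changed at 66% of that stretch. Along the path the bonds change in one stage.

Now the same two pairs again, O10 with C3 and C8 with C7. 98% into the stretch of the path in which the bonds change, the electronic energy at B3LYP-D3(BJ)/def2-SVP in the gas phase stands at 20.7 kcal/mol below the complex of the two partners; O10-C3 is 1.49 Å long (bond order 0.95), C8-C7 is 1.50 Å long (1.00). At 98% of that stretch the path is not yet at its end: the energy there lies 33.7 kcal/mol above the minimum at the product end of the path. The step has a -54.4 kcal/mol reaction energy in electronic energy between the minima at the two ends of the path at B3LYP-D3(BJ)/def2-SVP in the gas phase.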